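`c1n[c:4]([cH:2]n1-c1ncnc(NC(NCC)=S)c1)[CH2:8][N:3]([CH2:5]C#C)[C:1](=[O:6])[CH3:7]`

On both sides of this step you have the same atoms, the same rings and the same two arms on N3: `c1n[c:4]([cH:2]n1-c1ncnc(NC(NCC)=S)c1)[CH2:8][N:3]([CH2:5]C#C)[C:1](=[O:6])[CH3:7]`

Which bond moves? No bond forms or breaks: this is a turn about the bond from carbon to nitrogen of a tertiary amide. Read it off as C1-N3, the link between the acetyl carbon and N3, which also carries a propargyl arm through C5 and an imidazolylmethyl arm through C8. The source of energies and coordinates is a neural network potential, OrbMol v2.

A forecaster worked first, with the drawing, the type of step and a note on the start, and no number. The forecaster reasoned that turning this partial double bond would break the overlap between the nitrogen lone pair and the carbonyl, leaving lost resonance as nearly all of the barrier, with N3 pyramidalising and the axis stretching toward single-bond length at the saddle. C5 and C8 were both methylene groups, so strain in the planar start looked modest and alike on either side, and the two rotamers seemed likely to lie close in energy. Both arms looked mildly electron-withdrawing, which weakened the donation from N3 and pointed to a barrier a little under that of a simple dialkyl acetamide. The gas phase offered no polar stabilisation of the dipolar planar amide, which kept the barrier moderate. The remote thiourea was set aside, and a stray contact between its hydrogen and O6 was discounted. The forecaster then committed to one figure for the barrier and one for the axis.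

What did the calculation find? Energies are gas-phase electronic energy, measured from the starting minimum, if nothing else is said. The step demands a climb of 20.9 kcal/mol in electronic energy to the saddle point, and the calculation sets beside it a free energy barrier of 20.6 kcal/mol at 298 K and one atmosphere (Grimme's treatment of low modes). The path was traced from a single initial conformer. The guess for the barrier in electronic energy, 16.5 kcal/mol, proved 4.4 kcal/mol too low. The end minus the start is 0.4 kcal/mol in electronic energy, too little to call one the lower. The free energy of the step at 298 K comes to 0.6 kcal/mol. OrbMol v2 was trained to match ωB97M-V with def2-TZVPD.

And the axis? At the start C1-N3 is 1.37 Å, at the saddle point 1.45 Å, at the end 1.37 Å. For the axis at the transition state the guess came to 1.44 Å, 0.01 Å too short. C1-O6 is 1.22 Å at the start, 1.20 Å at the transition state and 1.22 Å at the end. C1-C7 goes from 1.51 Å through 1.50 Å in the transition state to 1.51 Å. The sum of the three bond angles at N3 goes from 360° at the start to about 345° in the transition state and to 360° at the end.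

Where do the arms go? The side of O6 is held by C5 at the start and by C8 at the end. The torsion angle O6-C1-N3-C5 moves from about 0° at the start to 74° at the saddle and to about 175° at the end. The torsion angle O6-C1-N3-C8 goes from about -175° through -63° at the saddle point to about 0°. At the saddle point C5 and C8 straddle the carbonyl plane and lean toward O6. C8-C4 turns as well on the way. At the transition state the torsion N3-C8-C4-C2 comes to 80°; it is about 15° at the start and about -20° at the end. Only one of the two paths over the top was calculated.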